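How far is the barrier of this step corrected between two kinds of energy, and what margin do I keep on a further step?

Start with what the drawing shows at the reacting atoms in `C[C@H:6]1[O:3]C[C@H:9]1O>>C[C-:6]=[O+:3]C[CH2:9]O`: C6 carries a methyl group and H6, and its neighbour C9 carries a hydroxyl group and a hydrogen of its own.

A carbon-hydrogen bond forms, a carbon-carbon bond breaks, a carbon-hydrogen bond breaks and a carbon-oxygen single bond becomes a double bond: this step and the other members of its class, steps that start from one molecule, taken from two public data sets and computed anew, share this pattern of bonds.

The class takes in which changing bonds share an atom and leaves out all else in a structure; in size the members go up to 10 non-hydrogen atoms.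

The reactant is a four-membered ring of three carbon atoms and one oxygen atom. O3 joins C6 to a methylene carbon, and that methylene carbon is bonded to C9. In this step C6-C9 breaks, which opens the ring, and C6-H6 breaks as well. C9-H6 forms in the same step, and C6-O3 rises to a double bond. At the saddle point three of the four named atoms form a ring, and the other labelled atom lies outside it. The product `C[C-:6]=[O+:3]C[CH2:9]O` is an open chain: C6 bears the methyl group and a formal negative charge, O3 a formal positive charge, and C9 the hydroxyl group and two hydrogens.

In this class one molecule passes through the saddle point; level, geometries and harmonic frequencies: B3LYP-D3(BJ)/def2-SVP, gas phase; both barriers count from the minimum at the reactant end of the path.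

The zero-point energy is the vibrational energy left at absolute zero; the saddle point's share less the starting point's is added to the electronic barrier.

-4.0 kcal/mol: that is the correction of this step, whose barrier is 99.2 kcal/mol in electronic energy and 95.2 kcal/mol with zero-point energy.

The class is counted over 199 steps: their median correction is -4.3 kcal/mol, and four in five of them fall between -5.3 kcal/mol and -3.2 kcal/mol; the step told here lies inside that range.

An estimate for a further step of the class: its electronic barrier with 4.3 kcal/mol taken off, give or take 1.1 kcal/mol; at least four counted steps in five bear that out.

Applied here the rule yields 94.9 kcal/mol, the calculation 95.2 kcal/mol; that leaves 0.3 kcal/mol, which is inside the margin.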